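Silicon stands on an oxygen at one end of this chain, and a methyl group stands on a ketone carbon at the other: `COC[SiH2:7][O:1]/[CH:2]=[CH:4]\[C:3](C)=[O:9]>>COC[SiH2:7][O:9]/[C:3](C)=[CH:4]\[CH:2]=[O:1]`. The step drawn here, read from left to right, is a 1,5-shift of a silyl group between the two oxygens of a silyl enol ether of a 1,3-dicarbonyl compound.

Take the left side first, `COC[SiH2:7][O:1]/[CH:2]=[CH:4]\[C:3](C)=[O:9]`. Si7 carries two hydrogens, a methoxymethyl group and O1, all through single bonds. The methoxymethyl group reaches silicon through its methylene carbon. Its ether oxygen stands two bonds from silicon, and no bond to that oxygen changes. O1 joins Si7 to C2, an alkene carbon with one hydrogen. C2 is double-bonded to C4, which also bears one hydrogen. C4 is joined by a single bond to C3, the ketone carbon, and C3 bears a methyl group and the doubly bonded O9. As drawn, O1 and C3 stand on the same side of the C4-C2 double bond. The labelled atoms make a chain of O1, C2, C4, C3 and O9, with Si7 attached at O1.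

Between the two sides, one bond to silicon forms and one breaks: O9-Si7 forms and O1-Si7 breaks. Along the chain, C3-C4 rises to a double bond and C2-O1 rises to a double bond, while O9-C3 drops to a single bond and C4-C2 drops to a single bond. The methoxymethyl group, the two hydrogens on silicon and the methyl group on C3 keep their bonds as drawn. What is new in `COC[SiH2:7][O:9]/[C:3](C)=[CH:4]\[CH:2]=[O:1]` is Si7 on O9, at the carbon that bears the methyl group, and an aldehyde at C2, with O1 as its oxygen.

Both barriers count from the reactant at its lowest located minimum, at B3LYP-D3(BJ)/def2-SVP, with geometries and harmonic frequencies of that level, as an ideal gas at 298.15 K and 1 atm; in this class one molecule passes through the saddle point. A Gibbs free energy of activation adds to the electronic barrier the changes in zero-point energy, thermal enthalpy and, times minus the temperature, entropy. In electronic energy 7.2 kcal/mol, in free energy 7.7 kcal/mol: this reaction's correction comes to +0.5 kcal/mol. One molecule keeps its translation and nearly all its rotation: the entropy term alone comes to +1.1 kcal/mol. Four in five of 106 counted reactions of the class show a correction from +0.4 kcal/mol to +2.2 kcal/mol, median +1.2 kcal/mol; here it lies inside that range. Adding 1.2 kcal/mol to the electronic barrier of each of these reactions gave the one in free energy to within 1.0 kcal/mol in at least four cases in five: the margin to keep. This reaction's own sum, 8.4 kcal/mol, misses the computed 7.7 kcal/mol by 0.7 kcal/mol: inside the margin.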